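`C/[CH:1]=[O+:6]/[BH3-:3]`

A methyl group and one hydrogen sit on C1, O6 is bonded to C1 and B3, and B3 bears three hydrogens, H3 among them, in the reaction as drawn: `C/[CH:1]=[O+:6]/[BH3-:3]>>C[CH2:1][O:6][BH2:3]`. As drawn, from left to right, this step is a hydride shift from boron to carbon in the Lewis adduct of a borane and a carbonyl compound. The reactant is one molecule, the adduct of borane and acetaldehyde, so no second molecule enters the step. C1 is the carbonyl carbon of the acetaldehyde part, and a double bond joins it to O6. Formal charges are drawn on two neighbouring atoms: a positive charge on O6 and a negative charge on B3. C1 bears no formal charge. B3 and C1 are both bonded to O6, so the atom that H3 leaves and the atom that H3 reaches share one neighbour. Four atoms take part in the bond changes: C1, H3, B3 and O6. The methyl group and the two other hydrogens on B3 stay as drawn on both sides of the arrow, and so does the hydrogen already on C1. B3-H3 breaks and H3-C1 forms; these are the one bond broken and the one bond formed in the drawing. C1-O6 drops to a single bond. B3-O6 is drawn as a single bond on both sides of the arrow. The product `[BH2:3][O:6][CH2:1]C` carries no formal charge: C1 now bears two hydrogens beside the methyl group and O6, and B3 bears two hydrogens beside O6. Both barriers are electronic energies in the gas phase, counted from the reactant at its lowest located minimum, on geometries from B3LYP-D3(BJ)/def2-SVP. -0.5 kcal/mol: by so much this step's barrier moves from B3LYP/def2-SVP, 16.4 kcal/mol, to B3LYP-D3(BJ)/def2-SVP, 15.9 kcal/mol. That move has a median of -1.0 kcal/mol in its class (151 steps computed alike) and runs from -1.8 kcal/mol to -0.5 kcal/mol in eight of ten: this step lies at the upper edge of that span. Add the class's median to a barrier at B3LYP/def2-SVP: in eight of ten or more of these steps the sum lay within 0.8 kcal/mol of the barrier at B3LYP-D3(BJ)/def2-SVP; on a next step of the class allow for as much. On this step itself 16.4 kcal/mol with the median added gives 15.4 kcal/mol, 0.5 kcal/mol from the 15.9 kcal/mol at B3LYP-D3(BJ)/def2-SVP: within that allowance; without the median added the miss is 0.5 kcal/mol; this step is one of the 151 steps counted.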